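The reactant `C[C@H]1[CH2:6][O:5][C@@H](C)C1` is a saturated five-membered ring that holds one oxygen, O5. C6 is a ring methylene carbon: it is bonded to O5 on one side and to a methyl-bearing ring carbon on the other, and it carries the two hydrogens H6a and H6b. The second methyl group sits on the ring carbon on the far side of O5. With labels the step is written `C[C@@H]1C[C@H](C)[O:5][CH2:6]1>>C[C@@H]1C[C@H](C)[O+:5]=[C-:6]1.[H][H]`. Both hydrogens leave the same carbon. C6-H6a breaks, C6-H6b breaks, and H6a-H6b forms as the bond of a separate molecule of dihydrogen. C6 keeps only its two ring bonds, and the product `C[C@H]1[C-:6]=[O+:5][C@@H](C)C1` is drawn with a positive formal charge on O5 and a negative one on C6. The reacting atoms C6, H6a and H6b form a ring of three atoms at the transition state.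

What would one expect from these structures alone? The forecaster reasoned that taking two hydrogens off one saturated carbon should be very costly, even with the lone pair of the neighbouring oxygen expected to support the divalent carbon. It reasoned that the reverse insertion into dihydrogen should meet almost no barrier, so that the forward barrier should stand only a little above the cost of the reaction. The forecaster concluded that the transition state would be late and would look like the separated products. The forecaster pictured an unsymmetrical departure, in which one hydrogen would detach like a proton while the other would stay hydridic. It expected the new bond between the hydrogens to be substantially made while the second bond from carbon to hydrogen would still be appreciably intact. The forecaster thought that these staggered motions would be continuous, with a single transition state expected and no intermediate.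

Two conventions are needed for the walk along the path. On energies, unless something else is named, an energy here is an electronic energy at B3LYP-D3(BJ)/def2-SVP in the gas phase, and a barrier is counted from the minimum at the reactant end of the path. On bonding, by bond order is meant the Wiberg bond order in the IAO basis.

The place to look on the way up is the triangle of C6, H6a and H6b, and how unequally the two hydrogens stand from the carbon: 22% into the stretch of the path in which the bonds change, the electronic energy at B3LYP-D3(BJ)/def2-SVP in the gas phase stands at 74.3 kcal/mol above the minimum at the reactant end of the path; H6a-H6b is 1.25 Å long (bond order 0.10), C6-H6a is 1.12 Å long (0.83), C6-H6b is 1.69 Å long (0.69).

Where does the top of the path lie? The calculation places it so: the transition state lies at 42% of the stretch of the path in which the bonds change. The climb to it comes out as an 82.6 kcal/mol barrier in electronic energy above the minimum at the reactant end of the path at B3LYP-D3(BJ)/def2-SVP in the gas phase. A single-point energy on the same geometries gives an 86.7 kcal/mol barrier in electronic energy above the minimum at the reactant end of the path at ωB97M-V/def2-TZVP//B3LYP-D3(BJ)/def2-SVP in the gas phase. On the height, the blind forecast of 82.0 kcal/mol for the barrier in electronic energy above the minimum at the reactant end of the path at B3LYP-D3(BJ)/def2-SVP in the gas phase came out 0.6 kcal/mol too low, which counts as a hit. On the character of the saddle point, the blind forecast that the transition state would be late does not hold: judged by how far the bond changes have come, the transition state is central.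

Beyond the top, the thing to watch is the distance of the hydrogen pair from C6 and the length of the bond within the pair: 77% into the stretch of the path in which the bonds change, the electronic energy at B3LYP-D3(BJ)/def2-SVP in the gas phase stands at 75.8 kcal/mol above the minimum at the reactant end of the path; H6a-H6b is 0.80 Å long (bond order 0.82), C6-H6a is 1.73 Å long (0.16), C6-H6b is 2.35 Å long (0.13). The fall in energy from the top shows that, at this level, the reverse insertion meets a higher barrier than the forecaster expected.

Do the three bonds change in a sequence? For each bond the calculation marks a midpoint: C6-H6b reaches half of its change at 41% of the stretch of the path in which the bonds change, C6-H6a reaches half of its change at 47% of that stretch, and H6a-H6b reaches half of its change at 48% of that stretch. On the sequence, the blind forecast that H6a-H6b would change before C6-H6b along the path has the numbers leaning against it: they put C6-H6b ahead, though not by enough on every measure for a firm call. On the shape of the path, the forecast that the path would run in one stage holds: the path runs in one stage.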